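I start with what is drawn. The diene is `[CH2:9]=[CH:1]/[CH:3]=[CH:8]\Cl`, four carbons running C9, C1, C3, C8. C9 is a plain methylene end. C8 carries the chlorine. The other partner is `O=C1C=CC(=O)[C:6](Br)=[CH:4]1`, a six-membered ring with two carbonyl groups. Its reacting double bond is C4-C6. C4 carries a hydrogen and C6 carries the bromine, and each of them sits next to a carbonyl carbon.

Now the bonds. C9-C4 forms and C8-C6 forms. C1-C3 rises to a double bond. C9-C1 drops to a single bond, C3-C8 drops to a single bond, and C4-C6 drops to a single bond. The reacting atoms close a ring of six at the transition state, and the approach is endo. The product is `O=C1C=CC(=O)[C@@:6]2(Br)[C@H:8](Cl)[CH:3]=[CH:1][CH2:9][C@@H:4]12`, with chlorine on C8 next to bromine on C6.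

How high is the climb? The forecaster reasoned that the carbonyl groups and the bromine pull electron density from C4 and C6, so that the baseline barrier should be that of a quinone with a simple diene. It expected the chlorine on C8 to make the reactive shape of the diene costly. It also expected the two halogens to come close as C8 meets C6, and that this would push the barrier up. For the reaction energy, the forecaster thought that trading two pi bonds for two sigma bonds should release much energy. It expected the carbon bearing bromine beside the carbon bearing chlorine to temper that release.

I fix the convention: what follows is electronic energy at ωB97M-V/def2-TZVP on geometries from B3LYP-D3(BJ)/def2-SVP in the gas phase wherever nothing else is named, with each barrier counted from the separated molecules. The saddle point stands as a 23.4 kcal/mol barrier in electronic energy above the separated molecules at ωB97M-V/def2-TZVP//B3LYP-D3(BJ)/def2-SVP in the gas phase. On the height of that climb, the blind forecast of 18.0 kcal/mol for the barrier in electronic energy above the separated molecules at ωB97M-V/def2-TZVP//B3LYP-D3(BJ)/def2-SVP in the gas phase was 5.4 kcal/mol too low. Across the step I get a reaction energy in electronic energy between the separate, relaxed molecules of the two sides at ωB97M-V/def2-TZVP//B3LYP-D3(BJ)/def2-SVP in the gas phase that comes to -43.5 kcal/mol. The blind forecast of -30.0 kcal/mol for the reaction energy in electronic energy between the separate, relaxed molecules of the two sides at ωB97M-V/def2-TZVP//B3LYP-D3(BJ)/def2-SVP in the gas phase was 13.5 kcal/mol too high.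

Next, the starting point of the count. The two partners form a complex, and from there I find a 26.8 kcal/mol barrier in electronic energy above the complex of the two partners at ωB97M-V/def2-TZVP//B3LYP-D3(BJ)/def2-SVP in the gas phase.

Then the level, geometries unchanged: the barrier in electronic energy above the separated molecules in the gas phase, always with the saddle point and the minima on both sides as optimised at B3LYP-D3(BJ)/def2-SVP, comes to 14.1 kcal/mol at B3LYP-D3(BJ)/def2-SVP, 29.2 kcal/mol at B3LYP/6-31G(d), 19.6 kcal/mol at M06-2X/6-31G(d), 22.4 kcal/mol at M06-2X/def2-TZVP and 23.4 kcal/mol at ωB97M-V/def2-TZVP. Against the geometry's own level, going from B3LYP-D3(BJ)/def2-SVP to B3LYP/6-31G(d)//B3LYP-D3(BJ)/def2-SVP, in electronic energy in the gas phase, raises the barrier, counted from the separated molecules, by 15.1 kcal/mol. Likewise, going from B3LYP-D3(BJ)/def2-SVP to M06-2X/6-31G(d)//B3LYP-D3(BJ)/def2-SVP, in electronic energy in the gas phase, raises the barrier, counted from the separated molecules, by 5.5 kcal/mol. And finally, going from B3LYP-D3(BJ)/def2-SVP to M06-2X/def2-TZVP//B3LYP-D3(BJ)/def2-SVP, in electronic energy in the gas phase, raises the barrier, counted from the separated molecules, by 8.2 kcal/mol.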